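The opening thought on seeing `C[S@@:5](=[N:9]S(=O)(=O)c1ccoc1)[C:1](C)(C)[CH3:8]>>C[S:5][NH:9]S(=O)(=O)c1ccoc1.C[C:1](C)=[CH2:8]` is of a chain: N9 stands on S5, S5 on C1, C1 on C8, and C8 carries H8, so the nitrogen and the hydrogen are the two ends of one five-atom chain. The drawing also says what must change: H8-C8 breaks, H8-N9 forms, C1-S5 breaks, S5-N9 drops to a single bond and C8-C1 rises to a double bond. S5 keeps its methyl group, and N9 keeps its sulfonyl group. As drawn, from left to right, this step is a syn elimination of a sulfilimine over five centres, the nitrogen taking the beta hydrogen, giving an alkene and a sulfenamide.

The forecaster reasoned that a tertiary C1 would leave C1-S5 already weak and that the alkene would be well stabilized. It thought N9 basic enough to take H8 against the pull of the sulfonyl group. The five-membered arrangement should place H8 well for transfer. The forecaster argued that one step breaking two sigma bonds would still carry an enthalpic price and that a tight cyclic transition state would get little relief in free energy. The forecaster concluded with a figure for the barrier from these opposing terms. It expected C1-S5 to be well stretched at the transition state. The hydrogen was expected to stand between C8 and N9, with H8-C8 clearly lengthened. The forecaster reasoned that bond breaking and bond forming would be balanced, so that the transition state should lie at the middle of the path.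

The geometry comes next, beginning at the hydrogen. The computed structures have H8-C8 at 1.10 Å at the reactant end of the path and H8-C8 at 1.27 Å at the transition state. The forecast of 1.35 Å for H8-C8 came out 0.08 Å too long, which counts as a hit.

The carbon-sulfur bond starts from C1-S5 at 1.90 Å at the reactant end of the path and stands at C1-S5 at 2.59 Å at the transition state. The forecast of 2.35 Å for C1-S5 came out 0.24 Å too short.

On the nitrogen side, the saddle point has H8-N9 at 1.46 Å, and the path ends with H8-N9 at 1.03 Å at the product end of the path.

The next question concerns the electrons shared between the atoms, and here charges are IAO charges and bond orders are Wiberg bond orders in the IAO basis, at B3LYP-D3(BJ)/def2-SVP. The saddle point carries an H8-C8 bond order of 0.55 at the transition state, an H8-N9 bond order of 0.34 and a C1-S5 bond order of 0.29. Between the two carbons of the alkene stands a C8-C1 bond order of 1.33. H8-N9 has covered 39% of the way to its product bond order, and H8-C8 has covered 42% of the way to its product bond order. C1-S5 has covered 65% of the way to its product bond order. The three forming and breaking bonds have made 49% of their change in bond order on average, and the calculation assigns a synchronicity of 0.84 at the transition state. The blind forecast that the transition state would be central holds: the transition state is central. The path runs in one stage, and along the path H8-C8 and H8-N9 change together.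

The charges can be followed atom by atom. The sulfur appears as S5 with a charge of 0.83 e at the reactant end of the path and S5 with a charge of 0.41 e at the transition state. The nitrogen appears as N9 with a charge of -0.98 e at the reactant end of the path and N9 with a charge of -0.81 e at the transition state.

The energy of the step remains. Unless something else is named, an energy here is a free energy (harmonic, 1 atm) at ωB97M-V/def2-TZVP on geometries from B3LYP-D3(BJ)/def2-SVP in the gas phase and a barrier is counted from the minimum at the reactant end of the path. For the step as a whole, the calculation gives a reaction energy that comes to -5.1 kcal/mol in free energy (harmonic, 1 atm) between the minima at the two ends of the path at ωB97M-V/def2-TZVP//B3LYP-D3(BJ)/def2-SVP in the gas phase. The passage over the saddle point has a barrier that comes to 27.4 kcal/mol in free energy (harmonic, 1 atm) above the minimum at the reactant end of the path at ωB97M-V/def2-TZVP//B3LYP-D3(BJ)/def2-SVP in the gas phase. The blind forecast of 27.0 kcal/mol for the barrier in free energy (harmonic, 1 atm) above the minimum at the reactant end of the path at ωB97M-V/def2-TZVP//B3LYP-D3(BJ)/def2-SVP in the gas phase came out 0.4 kcal/mol too low, which counts as a hit.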